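On seeing `C1C[NH+:8](CC1)[C@]([O-:6])(OCC(F)(F)F)[C@]1(C[C@@H](OC(/C=C/c2ccc(cc2)O)=O)[C@H](O)[C@@H](C1)O)O.c1ccc[c:4](=[O:7])[nH:10]1>>[C@@]([OH:6])([C@]1(O)C[C@H]([C@H]([C@H](OC(/C=C/c2ccc(O)cc2)=O)C1)O)O)([N:8]1CCCC1)OCC(F)(F)F.c1ccc[c:4]([OH:7])[n:10]1`, the forecaster reasoned that a charge separation across a single tetrahedral carbon would be very costly in the gas phase. What happens here is a proton relay via 2-pyridone which converts a zwitterionic tetrahedral adduct into the neutral form. In the reactant on the left, O6 carries a negative charge and N8 a positive one, and both are bonded to the same carbon. N8 bears H8. In the pyridone, N10 bears H10 and O7 is double-bonded to C4. Two bonds form, O6-H10 and H8-O7, and two break, N8-H8 and N10-H10.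

What could be argued from the structures alone? The forecaster expected O6 to be a strong base, made only slightly weaker by the trifluoroethoxy group. It expected the proton on N8 to be strongly acidic for its type. The forecaster concluded that the step should be strongly exothermic even after paying for the tautomer change in the pyridone. The forecaster reasoned that nearly linear arrangements in a prearranged ring would ease such a transfer. The forecaster reasoned that the oxide would be the strongest driving force, so H10 should be transferred first. N10-H10 should then be well stretched at the transition state. This should give the ring pyridonate character and make O7 basic enough to pull H8. N8-H8 should be stretched less at that point, because the forecaster expected H8 to move later.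

What has to be known to test this? The height of the barrier is one thing. The lengths of N8-H8 and N10-H10 at the saddle point are another.

How high is the barrier, then? Values are gas-phase electronic energy, measured from the minimum on the reactant side; at the start of the path the molecules form one complex. The energies and structures stem from a neural network potential named OrbMol v2. The calculation arrives at a barrier of 5.7 kcal/mol. The blind guess of 3.0 kcal/mol for the barrier turned out 2.7 kcal/mol too low. The barrier is counted from a single conformer and arrangement of the partners, and a lower one is not ruled out.

The look of the transition state is the next thing to settle. Each of the four bonds to hydrogen needs its own answer. Wiberg bond orders stem from GFN2-xTB.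

Take the proton on N8. For N8-H8 the optimised structures give N8-H8 at 1.04 Å at the path's reactant end and an N8-H8 distance of 1.12 Å in the transition structure. The guess of 1.14 Å for N8-H8 came out 0.02 Å too long. What does the bond order add? The same bond carries an N8-H8 bond order of 0.64.

On the other side of H8 stands O7, and the bond in question is H8-O7. Here the saddle point shows H8-O7 of length 1.43 Å at the transition state, with an H8-O7 bond order of 0.23. For comparison, the computation shows H8-O7 of length 1.00 Å at the product end.

Which value belongs to the pyridone's carbon-oxygen bond? The computed structure has an O7-C4 bond order of 1.38 at the saddle point.

Now the proton that O6 receives. O6-H10 appears with O6-H10 at 1.12 Å at the transition state and an O6-H10 bond order of 0.54. Beside these stands an O6-H10 distance of 1.00 Å at the end of the path. Of the two bonds that form, H8-O7 at the saddle, 1.43 Å, is longer than O6-H10, 1.12 Å.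

There remains the bond that H10 gives up. The transition state assigns it an N10-H10 bond order of 0.32 in the transition structure. Its distances are the final question. N10-H10 shows an N10-H10 separation of 1.05 Å at the reactant end and an N10-H10 distance of 1.39 Å at the saddle. The forecast of 1.30 Å for N10-H10 was 0.09 Å too short. The potential stands in for ωB97M-V with def2-TZVPD. To match DFT on like steps, the energy of the saddle point was lowered by three tenths of a kcal/mol. Electronic energies contain no zero-point energy, and a hydrogen moves in this step.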